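In `C[C:5]1(C)[O:2][CH:1]=[C:4]1c1ccoc1>>C[C:5](C)=[C:4](c1ccoc1)[CH:1]=[O:2]` one bond has to be broken, O2-C5, and no new bond has to be made. Take nothing on trust: check the drawing atom by atom. The left side, `C[C:5]1(C)[O:2][CH:1]=[C:4]1c1ccoc1`, holds a four-membered ring with one oxygen in it. Its members are C1, O2, C5 and C4. O2 links C1 to C5, and C1 is drawn double to C4. C5 carries two methyl groups, C4 carries a furan ring, and C1 carries one hydrogen. Now the right side, `C[C:5](C)=[C:4]([CH:1]=[O:2])c1ccoc1`. The ring is gone, O2 is the oxygen of an aldehyde group on C1, and C4 is drawn double to C5. Both sides hold the same atoms, with nothing added and nothing lost. The drawing changes elsewhere too. C1-C4 drops to a single bond. O2-C1 rises to a double bond. C4-C5 rises to a double bond. The furan ring stands on both sides as drawn, and the two methyl groups stay on C5.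

The step drawn here, read from left to right, is a four-electron ring opening of a 2H-oxete.

Two drawings are two ends of a path, and the way between them needs checking. The path runs in one stage. For what comes, unless something else is named, an energy here is an electronic energy at B3LYP-D3(BJ)/def2-SVP in the gas phase, and a barrier is counted from the minimum at the reactant end of the path. Further, by bond order is meant the Wiberg bond order in the IAO basis.

Keep the eye on C5 and O2, the two atoms that part company. How long is O2-C5 on the climb, and how much bond order does it still hold? 27% of the way along the stretch of the path in which the bonds change the electronic energy at B3LYP-D3(BJ)/def2-SVP in the gas phase lies 19.6 kcal/mol above the minimum at the reactant end of the path; O2-C5 measures 1.83 Å (bond order 0.69).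

Where does O2-C5 reach the middle of its change? O2-C5 reaches half of its change at 52% of the stretch of the path in which the bonds change.

Where does the transition state lie on that same stretch? 57% of that stretch lies before the transition state.

How high does it stand over `CC1(C)OC=C1c1ccoc1`? The calculation has a barrier of 25.1 kcal/mol at B3LYP-D3(BJ)/def2-SVP in the gas phase, in electronic energy, above the minimum at the reactant end of the path. Beside that stands a barrier of 28.6 kcal/mol at ωB97M-V/def2-TZVP//B3LYP-D3(BJ)/def2-SVP in the gas phase, in electronic energy, above the minimum at the reactant end of the path.

Is the breaking of O2-C5 at that point early, central or late? Early or late is judged here by the bond order: the breaking bond has come 56% of its way at the transition state (early under 40%, late over 60%), which makes it central; the place on the way, in per cent of the stretch, is a second measure.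

C1, O2, C4 and C5 are still the atoms to watch. What is left of O2-C5 beyond the transition state? 75% of the way along the stretch of the path in which the bonds change the electronic energy at B3LYP-D3(BJ)/def2-SVP in the gas phase lies 22.8 kcal/mol above the minimum at the reactant end of the path; O2-C5 measures 2.22 Å (bond order 0.23). The point at 75% of that stretch is not the path's end: its energy stands 42.5 kcal/mol above the minimum at the product end of the path. The step carries a -19.7 kcal/mol reaction energy at B3LYP-D3(BJ)/def2-SVP in the gas phase, in electronic energy, between the minima at the two ends of the path.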